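Five atoms make up the ring in which the bonds change, and the drawing names them: `C=CC[N:1]=[N+:8]=[N-:4].C/[CH:6]=[CH:5]/OC(F)(F)F>>C=CC[N:1]1[N:8]=[N:4][C@@H:5](OC(F)(F)F)[C@@H:6]1C`. The step drawn here, read from left to right, is a 1,3-dipolar cycloaddition of an azide to an alkene. Partner A is `C=CC[N:1]=[N+:8]=[N-:4]`, which bears N1, N4 and N8, and partner B is `C/[CH:6]=[CH:5]/OC(F)(F)F`, which bears C5 and C6.

From the drawing alone, N1 carries the allyl chain, whose carbon-carbon double bond stands unchanged on the product side. C5 carries the oxygen of the trifluoromethoxy group, and C6 carries a methyl group. N1-C6 and N4-C5 form and close the ring, while N1-N8 and C6-C5 each drop to a single bond. The two ends of the alkene differ, and so do the two ends of the azide. In what comes next, by bond order is meant the Wiberg bond order in the IAO basis, at B3LYP-D3(BJ)/def2-SVP.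

Does one new bond get going ahead of the other, or do both grow in the same movement? Along the path N4-C5 and N1-C6 change together. How long are they at the top of the path? The saddle point shows 2.11 Å for N1-C6 and 2.15 Å for N4-C5 at the transition state. The finished ring has an N1-C6 distance of 1.46 Å at the product end of the path and an N4-C5 distance of 1.47 Å. Back at the saddle point, the bond order of N1-C6 at the transition state, 0.34, and that of N4-C5, 0.36, are about the same. Among the old bonds, the same structure has N1-N8 with a bond order of 1.42 at the transition state and C6-C5 with a bond order of 1.49. Where between the two ends of the path does this structure lie? The two forming bonds have made 36% of their change in bond order on average, and the saddle point is early.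

How high is the climb to this point? The level is ωB97M-V/def2-TZVP//B3LYP-D3(BJ)/def2-SVP in the gas phase, the energies are given in free energy (low modes after Grimme, 1 atm) and a barrier is counted from the complex of the two partners, unless something else is named. The calculation gives a barrier that comes to 27.6 kcal/mol in free energy (low modes after Grimme, 1 atm) above the complex of the two partners at ωB97M-V/def2-TZVP//B3LYP-D3(BJ)/def2-SVP in the gas phase.

Which partner pays for the bending into shape? The electronic distortion energy of partner A at B3LYP-D3(BJ)/def2-SVP in the gas phase, 23.2 kcal/mol, is larger than that of partner B, 10.6 kcal/mol. Which partner hands electrons to the other? On the orbitals, the gap from the HOMO of partner A to the LUMO of partner B at B3LYP-D3(BJ)/def2-SVP, 7.2 eV, is larger than the gap from the HOMO of partner B to the LUMO of partner A at B3LYP-D3(BJ)/def2-SVP, 6.2 eV.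

Where does the step end? It closes with a reaction energy of -20.9 kcal/mol in free energy (low modes after Grimme, 1 atm) between the minima at the two ends of the path at ωB97M-V/def2-TZVP//B3LYP-D3(BJ)/def2-SVP in the gas phase.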